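What could the forecaster see, and what not? It saw two drawn molecules, the list of bonds that change, and the question; it saw no number. To fix the names, partner A is `[CH2:1]=[CH:2]/[CH:7]=[CH:5]/F`, which bears C1, C2, C5 and C7, and partner B is `O=C1C=CC(=O)[C:4](Br)=[CH:8]1`, which bears C4 and C8. In partner A a fluorine stands on C5, and the chain runs from C5 through C7 and C2 to the methylene end C1. In partner B a six-membered ring carries two carbonyl groups, a bromine on C4 and a hydrogen on C8. The product is `O=C1C=CC(=O)[C@@:4]2(Br)[C@H:5](F)[CH:7]=[CH:2][CH2:1][C@@H:8]12`. Two bonds form: C1-C8 closes, and C5-C4 closes. C2-C7 rises to a double bond, while C1-C2, C7-C5 and C8-C4 each drop to a single bond. The reacting atoms form a ring of six atoms at the saddle point, and the arrangement is exo.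

What did the forecaster make of that? The forecaster reasoned that the two carbonyl groups make partner B electron-poor, and it reasoned that the bromine pushes the orbital energies down further. The fluorine was thought to change partner A only mildly. A barrier below that of an unactivated pair was therefore expected. On the geometry, the forecaster argued that the fluorine-bearing end of partner A would be the weaker nucleophile, so the contact to the bromine-bearing carbon should still be long at the saddle point. The forecaster judged the hydrogen-bearing carbon of partner B to be the more electrophilic position, so the bond from the methylene end should be the shorter one. With one of the two bonds hardly started, the transition state was expected to come early on balance.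

Which of these can be checked at once? The geometry needs no energy convention. Is the stationary point a saddle point at all? The optimised structure has a single imaginary frequency of 440i cm-1. How long is the bond from the methylene end there? The calculation finds C1-C8 measuring 2.09 Å at the transition state. The forecast of 2.12 Å for C1-C8 was 0.03 Å too long, which counts as a hit. And the bond between the two halogen-bearing carbons? In the same structure one meets C5-C4 measuring 2.42 Å. On that second distance, the forecast of 2.55 Å for C5-C4 was 0.13 Å too long, which counts as a hit.

A length says how close two atoms are; what must be known next is how much bonding there is. A definition is needed for that: the bond orders are of Wiberg's kind, in the IAO basis and the charges are IAO charges, at B3LYP-D3(BJ)/def2-SVP. On this scale the saddle point shows a bond order of 0.45 for C1-C8 at the transition state and a bond order of 0.26 for C5-C4. How far along is each bond? By this count C1-C8 has covered 45% of the way to its product bond order, and C5-C4 has covered 27% of the way to its product bond order. What does that give for the pair? Here the two forming bonds have made 36% of their change in bond order on average. As to where the saddle point lies along the way, the blind forecast that the transition state would be early holds: this is an early transition state.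

Does charge pass between the molecules? The orbital energies come into it: the gap from the HOMO of partner A to the LUMO of partner B at B3LYP-D3(BJ)/def2-SVP, 2.6 eV, is smaller than the gap from the HOMO of partner B to the LUMO of partner A at B3LYP-D3(BJ)/def2-SVP, 6.8 eV. In the charges, partner A has given up 0.20 e of charge at the transition state.

What remains is the height, and a height means nothing until its zero and its kind are fixed: barriers are counted from the separated molecules; unless something else is named they are given in enthalpy, in the gas phase, at B3LYP-D3(BJ)/def2-TZVP//B3LYP-D3(BJ)/def2-SVP. What does bending the two molecules into shape cost? In the calculation, the electronic distortion energy of partner B at B3LYP-D3(BJ)/def2-SVP in the gas phase, 12.5 kcal/mol, is smaller than that of partner A, 21.3 kcal/mol. Against that cost stands an electronic interaction energy of -23.1 kcal/mol between the two distorted partners at the transition state at B3LYP-D3(BJ)/def2-SVP in the gas phase. On the geometry's own level the climb comes out as a barrier of 10.8 kcal/mol in electronic energy above the separated molecules at B3LYP-D3(BJ)/def2-SVP in the gas phase. For the whole step the computed change is a reaction energy of -30.5 kcal/mol in enthalpy between the separate, relaxed molecules of the two sides at B3LYP-D3(BJ)/def2-TZVP//B3LYP-D3(BJ)/def2-SVP in the gas phase. The height that was asked for is a barrier of 15.6 kcal/mol in enthalpy above the separated molecules at B3LYP-D3(BJ)/def2-TZVP//B3LYP-D3(BJ)/def2-SVP in the gas phase. Regarding this number, the blind forecast of 17.0 kcal/mol for the barrier in enthalpy above the separated molecules at B3LYP-D3(BJ)/def2-TZVP//B3LYP-D3(BJ)/def2-SVP in the gas phase was 1.4 kcal/mol too high, which counts as a hit. For steps of this kind the more reliable ωB97M-V/def2-TZVP puts the reaction energy about 10 kcal/mol lower than B3LYP-D3(BJ)/def2-TZVP does, which would make it about -40 kcal/mol in enthalpy for this step. For steps of this kind ωB97M-V/def2-TZVP puts the barrier about 3 kcal/mol higher than B3LYP-D3(BJ)/def2-TZVP does.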